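Which bonds have to be made and broken in `C[S@:3](=[O:5])[C@@:8](C)(c1ccc(F)cc1)[CH3:7]>>C[S:3][OH:5].C[C:8](c1ccc(F)cc1)=[CH2:7]`, and what barrier does the calculation give for this step?

The step drawn here, read from left to right, is a sulfoxide syn elimination.

The bond H7-O5 has to be made, and the bonds H7-C7 and C8-S3 have to be broken. The bond C7-C8, drawn single on the left, rises to a double bond, and the bond S3-O5, drawn double on the left, drops to a single bond.

The reactant, `C[S@](=O)C(C)(C)c1ccc(F)cc1`, is one neutral molecule with no formal charges as drawn. S3 is its sulfoxide sulfur and a stereocentre as drawn; it bears a methyl group, O5 and C8. C8 is a quaternary carbon, bonded to S3, to C7, to a second methyl group that carries no label, and to a para-fluorophenyl group, in which the fluorine stands para to C8. C7 is a methyl carbon on C8, and H7 is one of its three hydrogens.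

The reacting atoms therefore form an open chain as drawn: O5 on S3, S3 on C8, C8 on C7, and C7 on H7. H7 starts on C7 and ends on O5, at the other end of this chain. The methyl group on S3, the unlabelled methyl group on C8 and the para-fluorophenyl group take part in none of the listed bond changes.

Cutting C8-S3 separates the sulfur part from the carbon part, so one molecule gives two. The first is methanesulfenic acid, `C[S:3][OH:5]`, whose new bond is H7-O5. The second is the alkene `[CH2:7]=[C:8](C)c1ccc(F)cc1`, whose new double bond is C7-C8; C7 is now a methylene end with two hydrogens, and C8 bears the unlabelled methyl group and the para-fluorophenyl group.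

Counted from the reactant at its lowest located minimum: electronic energies, gas phase, geometries from B3LYP-D3(BJ)/def2-SVP throughout.

From B3LYP-D3(BJ)/def2-SVP to ωB97M-V/def2-TZVP this step's barrier goes from 19.8 kcal/mol to 34.3 kcal/mol: by +14.5 kcal/mol.

Eight of ten of the 35 steps of its class computed alike show a move between +10.6 kcal/mol and +13.9 kcal/mol, with a median of +12.0 kcal/mol: this step lies over the upper end of that span.

What to allow for on a next step of this class computed alike: 1.9 kcal/mol around the barrier at B3LYP-D3(BJ)/def2-SVP with the class's median added, as in eight of ten or more of these steps.

This step's own sum, 31.8 kcal/mol, misses its barrier at ωB97M-V/def2-TZVP by 2.5 kcal/mol: more than the allowance; without the median added the miss is 14.5 kcal/mol; this step is one of the 35 steps counted.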